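In `C[Si:6](C)(C)[CH2:5][C:9](C=O)=[O:2]>>C[Si:6](C)(C)[O:2][C:9](C=O)=[CH2:5]`, the bond to be made is Si6-O2 and the bond to be broken is Si6-C5. The step drawn here, read from left to right, is a 1,3-shift of a silyl group from carbon to oxygen.

The reactant is an open chain with no ring in it. At one end stands the trimethylsilyl group: Si6 carries three methyl groups, and its fourth bond runs to C5. C5 is a methylene carbon with two hydrogens, and its other neighbour is C9. C9 is a ketone carbon: it is double-bonded to O2 and it bears a formyl group, whose carbon is unlabelled and has its own carbon-oxygen double bond and one hydrogen. The reactant therefore holds two carbonyl groups joined through a carbon-carbon single bond, with C5 standing between Si6 and C9. O2 is bonded to C9 alone, and neither side of the drawing shows a formal charge.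

Four bonds change, all among the labelled atoms Si6, C5, C9 and O2. Si6-C5 breaks and Si6-O2 forms. C5-C9 rises to a double bond, and C9-O2 drops to a single bond. The three methyl groups on Si6 and the formyl group on C9 appear on both sides with their bonds as drawn in the reactant. One molecule goes in and one comes out, and the two are isomers.

The product is a silyl enol ether. C5 is now a terminal methylene carbon, O2 links C9 to Si6, and C9 bears C5, O2 and the formyl group.

Electronic energies in the gas phase, barriers from the reactant at its lowest located minimum; both levels on geometries from B3LYP-D3(BJ)/def2-SVP. The barrier of this step: 36.5 kcal/mol at B3LYP/def2-SVP; 37.1 kcal/mol at B3LYP-D3(BJ)/def2-SVP; the move, +0.6 kcal/mol. Of its class 83 steps are computed alike: for them that move has a median of +1.0 kcal/mol, and eight of ten lie between +0.1 kcal/mol and +1.7 kcal/mol: this step lies inside that span. A next step of this class computed alike: its barrier at B3LYP/def2-SVP plus the class's median, give or take 0.9 kcal/mol, is what to expect at B3LYP-D3(BJ)/def2-SVP: it held in eight of ten or more of these steps. For this step the sum is 37.5 kcal/mol and the barrier at B3LYP-D3(BJ)/def2-SVP 37.1 kcal/mol: 0.4 kcal/mol apart, within the allowance; without the median added the miss is 0.6 kcal/mol; this step is itself among the 83 steps counted.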